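`[H]/N=C(\C)[N+:4](C)([O-:8])[CH:5]=C`

Two bonds have to be dealt with: C5-O8 forms and N4-C5 breaks. That is all the drawn structures demand, and it is worth checking this against them before asking for any number.

The reactant is `[H]/N=C(\C)[N+:4](C)([O-:8])[CH:5]=C`. N4 carries a formal positive charge and four substituents: the carbon of the imine group, a methyl group, the oxide oxygen O8 with its formal negative charge, and the vinyl carbon C5. The product is `[H]/N=C(\C)[N:4](C)[O:8][CH:5]=C`. Here N4 is neutral and holds three substituents, O8 is neutral and sits between N4 and C5, and the vinyl group hangs on oxygen. The bond between N4 and O8 is drawn in both structures. C5 therefore moves from one end of that bond to the other, and the reacting atoms N4, C5 and O8 form a ring of three atoms at the transition state. The imine group, the methyl groups and the double bond of the vinyl group are drawn alike on both sides.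

What has to be known beyond this? Where on the path does the transition state lie? How high is it? Which of the two bonds has come further there? Does the path pause anywhere between its ends?

None of these can be addressed until the terms are fixed. For the bonds, bond orders are Wiberg bond orders in the IAO basis. For the energies, barriers are counted from the minimum at the reactant end of the path; unless something else is named they are given in electronic energy, in the gas phase, at B3LYP-D3(BJ)/def2-SVP.

The place to begin is the reactant end of the stretch, and the thing to look at is the distance from O8 to C5 set beside the bond from N4 to C5. The calculation gives the following positions: at 1% of the stretch of the path in which the bonds change the electronic energy at B3LYP-D3(BJ)/def2-SVP in the gas phase is 14.8 kcal/mol above the minimum at the reactant end of the path, with C5-O8 at 1.95 Å (bond order 0.17), N4-C5 at 1.47 Å (0.92).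

What to watch next is the same pair of distances at the top of the profile, with their bond orders. But where is the top? According to the calculation, the transition state lies at 34% of the stretch of the path in which the bonds change. In the three-membered ring there, at 34% of the stretch of the path in which the bonds change the electronic energy at B3LYP-D3(BJ)/def2-SVP in the gas phase is 29.2 kcal/mol above the minimum at the reactant end of the path, with C5-O8 at 1.66 Å (bond order 0.53), N4-C5 at 1.59 Å (0.64).

Which bond has come further at this point? The calculation finds that C5-O8 is further along than N4-C5 at the transition state. How is the position of the saddle point to be judged as a whole? Judged by how far the bond changes have come, the transition state is early.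

Is there any resting place for C5 between nitrogen and oxygen? On this the calculation is plain: the path has a single stage.

That leaves the height, and a sceptic wants it from two methods. On the geometries of the path itself the calculation gives a barrier of 29.2 kcal/mol in electronic energy above the minimum at the reactant end of the path at B3LYP-D3(BJ)/def2-SVP in the gas phase. Energies evaluated again on the same geometries give a barrier of 31.7 kcal/mol in electronic energy above the minimum at the reactant end of the path at ωB97M-V/def2-TZVP//B3LYP-D3(BJ)/def2-SVP in the gas phase.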